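`CC(=O)[CH:3]=[N+:5]=[N-:9].C[C:7](C)=[N:8]C1CC1`

Start with what sits on the reacting atoms. The diazo carbon C3 in `CC(=O)[CH:3]=[N+:5]=[N-:9]` carries an acetyl group and one hydrogen; its neighbour N5 bears the formal plus charge, and N9 at the end of the chain bears the formal minus. The imine `C[C:7](C)=[N:8]C1CC1` has two methyl groups on C7 and a cyclopropyl ring on N8. The product drawn is `CC(=O)[C@H:3]1[N:5]=[N:9][N:8](C2CC2)[C:7]1(C)C`. The step drawn here, read from left to right, is a 1,3-dipolar cycloaddition of a diazo compound to an imine.

C3-C7 and N9-N8 are the new bonds, and a five-membered ring closes through C3, N5, N9, N8 and C7. C3-N5 drops to a single bond, and C7-N8 drops to a single bond. In the product, C7 still holds both methyl groups and C3 still holds its acetyl group, so the new bond joins two substituted carbons.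

How high is the climb to the saddle point? From where is it counted, and how far does the number move when the same geometries go to other methods?

What follows is electronic energy at ωB97M-V/def2-TZVP on geometries from B3LYP-D3(BJ)/def2-SVP in the gas phase, with each barrier counted from the separated molecules, wherever nothing else is named. For this pair the calculation arrives at a 25.2 kcal/mol barrier above the separated molecules, in electronic energy at ωB97M-V/def2-TZVP//B3LYP-D3(BJ)/def2-SVP in the gas phase. Two molecules that meet can also sit together as a complex, and that complex is a second place to count from. The same saddle point carries a 32.4 kcal/mol barrier above the complex of the two partners, in electronic energy at ωB97M-V/def2-TZVP//B3LYP-D3(BJ)/def2-SVP in the gas phase. Anyone quoting this barrier has to name the starting point along with it.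

How far apart do the two starting points lie with the method that made the geometries? Counted from the complex of the two partners the barrier in electronic energy at B3LYP-D3(BJ)/def2-SVP in the gas phase is 9.8 kcal/mol higher than counted from the separated molecules. The depth of the complex is no sharp number here: in a double-zeta basis close partners borrow each other's basis functions, and that lowers both the complex and the transition state by a few kcal/mol against the separated molecules.

Now hold the geometries still and change only the method. On the geometries optimised at B3LYP-D3(BJ)/def2-SVP, the saddle point's and those of the minima on both sides, the barrier in electronic energy above the separated molecules in the gas phase comes to 21.9 kcal/mol at B3LYP-D3(BJ)/def2-SVP, 30.8 kcal/mol at B3LYP/6-31G(d), 24.1 kcal/mol at PBE0-D3(BJ)/def2-TZVP, 28.2 kcal/mol at ωB97X-D/def2-TZVP and 25.2 kcal/mol at ωB97M-V/def2-TZVP. Measured against the geometry's own method, going from B3LYP-D3(BJ)/def2-SVP to B3LYP/6-31G(d)//B3LYP-D3(BJ)/def2-SVP, in electronic energy in the gas phase, raises the barrier, counted from the separated molecules, by 8.9 kcal/mol. Next, going from B3LYP-D3(BJ)/def2-SVP to PBE0-D3(BJ)/def2-TZVP//B3LYP-D3(BJ)/def2-SVP, in electronic energy in the gas phase, raises the barrier, counted from the separated molecules, by 2.2 kcal/mol. Finally, going from B3LYP-D3(BJ)/def2-SVP to ωB97X-D/def2-TZVP//B3LYP-D3(BJ)/def2-SVP, in electronic energy in the gas phase, raises the barrier, counted from the separated molecules, by 6.3 kcal/mol.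

That leaves the far end of the path, the closed ring. The ring closure has a -14.4 kcal/mol reaction energy between the minima at the two ends of the path, in electronic energy at ωB97M-V/def2-TZVP//B3LYP-D3(BJ)/def2-SVP in the gas phase. The geometry method gives a -7.7 kcal/mol reaction energy between the minima at the two ends of the path, in electronic energy at B3LYP-D3(BJ)/def2-SVP in the gas phase.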